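Bonds to make in `C=C[C:4]#[N+:2][O-:1].C1CC[C:7](=[S:9])C1>>C=C[C:4]1=[N:2][O:1][C:7]2(CCCC2)[S:9]1`: C4-S9, which joins the nitrile carbon of one partner to the sulfur of the other, and O1-C7, which joins the oxide oxygen to the thiocarbonyl carbon. The left molecule is a nitrile oxide: C4 is triply bonded to N2, N2 carries the formal positive charge and is singly bonded to O1, and O1 carries the formal negative charge. C4 has one substituent, a vinyl group. The right molecule is a thioketone, cyclopentanethione: C7 is a member of a five-membered carbon ring, sits between two ring methylene groups and is double-bonded to S9, which has no other neighbour. C4 and O1 are the two ends of the three-atom unit, and C7 and S9 are the two ends of the thiocarbonyl group. C4-N2 goes from triple to double as drawn, and S9-C7 drops to a single bond. The product has a new ring of five atoms, made of C4, N2, O1, C7 and S9, and carries no formal charges. C4 now bears the vinyl group, S9 and a double bond to N2; C7 bears O1 and S9 beside its two ring methylene groups.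

34 reactions that we have computed ourselves make up a card (the numbers of one class's reactions, counted together) of this reaction's class: each is, as drawn, a 1,3-dipolar cycloaddition of a nitrile oxide to a thiocarbonyl group; all of them pair a nitrile oxide with a thioaldehyde whose thioformyl group stands on a saturated carbon or an aromatic ring, or a thioketone; they have 11 to 21 non-hydrogen atoms in all. The level is ωB97M-V/def2-TZVP//B3LYP-D3(BJ)/def2-SVP in the gas phase, the energies are electronic, and a barrier counts from the separated molecules. 3.5 kcal/mol is the card's median barrier, and 1.7 kcal/mol to 5.5 kcal/mol holds eight of ten of its barriers. On its own members, one left out at a time, the card's estimate errs by 1.2 kcal/mol on the mean and stays within two kcal/mol for 79% of them. Estimated from the other members alone, this reaction's barrier is 3.5 kcal/mol. This reaction's barrier from the calculation itself is 4.0 kcal/mol. Among the card's barriers this one lies inside the span that holds eight of ten. By 0.5 kcal/mol the estimate is too low: a miss smaller than the card's mean error, 1.2 kcal/mol. At the saddle point, in eight of ten of the card's reactions C4-S9 measures between 2.35 Å and 2.49 Å; the card's estimate is 2.43 Å, the calculated length 2.42 Å; in eight of ten of the card's reactions O1-C7 measures between 2.34 Å and 2.57 Å; the card's estimate is 2.49 Å, the calculated length 2.37 Å.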